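Bonds to make and break, by atom label, in `CC(C)C[C:5](/[CH:6]=[CH:2]\[CH:1]=[CH:4]\C)=[C:8]=O>>CC(C)C[C:5]1=[CH:6][CH:2]=[CH:1][C@@H:4](C)[C:8]1=O`: C8-C4 forms, and the other changes are a reshuffling of double bonds along the chain.

As drawn, from left to right, this step is a six-electron ring closure of a dienylketene to a cyclohexa-2,4-dienone.

The left-hand molecule is an open chain with a ketene unit at one end, where C8 is doubly bonded to oxygen and to C5. From C5 the chain runs on to C6, and the diene's two carbon-carbon double bonds are C6-C2 and C1-C4. The right-hand molecule is a cyclic ketone with a six-membered ring. C8-C4 is the one new bond, and it closes that ring by joining the ketene carbon to the far end of the diene. No bond breaks outright, and no atom leaves. C8-C5 drops to a single bond, as do C6-C2 and C1-C4. C5-C6 rises to a double bond, and C2-C1 rises to a double bond as well. C8 is now the carbonyl carbon of the ring, flanked by C5 and C4. C4 carries a methyl group and one hydrogen, and in the product it is a stereocentre, drawn with a single configuration. C5 carries the isobutyl group on both sides of the arrow.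

Throughout this class one molecule becomes another; everything here is at B3LYP-D3(BJ)/def2-SVP in the gas phase, the geometries and harmonic frequencies too; the two reaction energies told here are taken between the reactant and the product, each at its lowest located minimum, as the product side's energy less the reactant side's; each species counts as an ideal gas at 1 atm, 298.15 K. This step's reaction energy is -27.5 kcal/mol in electronic energy and -23.4 kcal/mol in free energy: a correction of +4.1 kcal/mol. This correction is made of +1.1 kcal/mol in zero-point energy and thermal enthalpy and +3.0 kcal/mol in the entropy term. Whatever the class, over 14,077 computed steps in which one molecule becomes another, the largest with 26 non-hydrogen atoms, the median correction is 0.0 kcal/mol, four in five from -1.7 kcal/mol to +2.8 kcal/mol; where no class is known, nothing is added to the electronic reaction energy; keep a margin of 2.8 kcal/mol. The 127 steps counted for this class have their median correction at +3.4 kcal/mol, and four in five of the corrections lie between +2.6 kcal/mol and +4.3 kcal/mol; this step's own correction lies inside that range. On a further step of the class the estimate of the reaction energy in free energy is its electronic reaction energy plus 3.4 kcal/mol, give or take 0.9 kcal/mol (how far that range reaches from its median); the margins told here describe the correction's spread, not the reaction energy's accuracy. This step by the coarser rule: -27.5 kcal/mol unchanged, against -23.4 kcal/mol from the calculation, a gap of 4.1 kcal/mol, outside that rule's margin of 2.8 kcal/mol. With the class known, -27.5 kcal/mol plus 3.4 kcal/mol comes to -24.1 kcal/mol, which leaves 0.7 kcal/mol to the computed -23.4 kcal/mol, inside the class's margin of 0.9 kcal/mol; here the class's rule comes nearer.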